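Question: how high is the barrier, and what does the transition state look like, when `[CH:6]#[N+:9][NH-:8]` adds to `[CH2:4]=[CH:5]C(=O)N(C)C` to give `CN(C)C(=O)[C@@H]1C=NNC1`?

The forecaster thought at once of a three-atom dipole that would add across the carbon-carbon double bond of the amide in a single event. As drawn, C6, N9 and N8 make up the three-atom unit, C4 is the methylene end of the alkene, and C5 carries the dimethylamide group. C6-C5 forms and N8-C4 forms, so a ring of five atoms closes in the product.

The forecaster reasoned that the dipole would be nucleophilic mainly at its carbon end. It reasoned that the amide group should make the methylene end the electrophilic carbon of the alkene. In the forecaster's view this orientation would therefore pair the dipole carbon with the alkene carbon that suited it less, and the barrier should lie somewhat above that of the other orientation. The forecaster argued that the barrier should still stay small, because the dipole was thought to be small, unhindered and highly reactive. It reasoned further that conjugation with the amide would bring down the empty orbital of the alkene.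

On geometry, the forecaster assumed that carbon-carbon bonding would tend to run ahead of carbon-nitrogen bonding in additions of this kind. It thought that the two forming distances should nevertheless lie close to each other, since the nitrogen end would meet the electrophilic carbon. The carbon-carbon contact was expected to be the shorter of the two. The forecaster judged that both contacts would be long against the final single bonds, that the reaction would release much energy, and that the saddle point should therefore come early.

Now the calculation. For the names used below, partner A is `[CH:6]#[N+:9][NH-:8]`, which bears C6, N8 and N9, and partner B is `[CH2:4]=[CH:5]C(=O)N(C)C`, which bears C4 and C5. In the computed path the path runs in one stage, and the reacting atoms form a ring of five atoms at the saddle point, with the amide carbonyl group s-cis to the reacting carbon-carbon double bond, and with a single imaginary frequency of 376i cm-1. The optimised structure has a C6-C5 distance of 2.41 Å at the transition state. On this carbon-carbon contact, the forecast of 2.25 Å for C6-C5 came out 0.16 Å too short. The other contact shows an N8-C4 distance of 2.26 Å. The forecast of 2.35 Å for N8-C4 came out 0.09 Å too long, which counts as a hit. The guess that the carbon-carbon contact would be the shorter one did not hold. For reference, the finished ring has a C6-C5 distance of 1.52 Å at the product end of the path and an N8-C4 distance of 1.47 Å.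

A convention is needed for the energies: barriers are counted from the separated molecules; unless something else is named they are given in electronic energy, in the gas phase, at ωB97X-D/def2-TZVP//B3LYP-D3(BJ)/def2-SVP. The climb to the saddle point comes out as a barrier of 5.7 kcal/mol in electronic energy above the separated molecules at ωB97X-D/def2-TZVP//B3LYP-D3(BJ)/def2-SVP in the gas phase. For this height, the blind forecast of 9.5 kcal/mol for the barrier in electronic energy above the separated molecules at ωB97X-D/def2-TZVP//B3LYP-D3(BJ)/def2-SVP in the gas phase came out 3.8 kcal/mol too high. Across the whole step the calculation gives a -65.7 kcal/mol reaction energy in electronic energy between the separate, relaxed molecules of the two sides at ωB97X-D/def2-TZVP//B3LYP-D3(BJ)/def2-SVP in the gas phase.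

How far have the bonds come at the saddle point? Throughout, by bond order is meant the Wiberg bond order in the IAO basis, by charge the IAO charge, at B3LYP-D3(BJ)/def2-SVP. Individually, C6-C5 stands at 23% of its change in bond order at the transition state, and N8-C4 stands at 29% of its change in bond order. By this measure, the guess that carbon-carbon bonding would run ahead of carbon-nitrogen bonding did not hold. Over the pair, the two forming bonds have made 26% of their change in bond order on average. As to where the saddle point lies on the path, the blind forecast that the transition state would be early holds: the transition state is early.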